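Question: for the ring opening of `C[C:7](=[NH2+])[C@@:5]1(O)[CH-:1][N:6]1C` to `C/[C:7](N)=[C:5](O)\[CH:1]=[N:6]/C`, how high is the barrier, how long is the breaking bond at the saddle point, and where on the path does the saddle point lie?

The forecaster thought at once of a push and a pull joined through a small ring. As drawn, the reactant is a three-membered ring of C1, C5 and N6. C1 bears a formal negative charge. C5 bears a hydroxyl group and the carbon C7, and C7 is drawn with a double bond to a positively charged nitrogen. In the product the ring is gone. C5-N6 breaks, C1-N6 rises to a double bond, C5-C7 rises to a double bond, the bond from C7 to its nitrogen drops to a single bond, and the formal charges are gone.

The forecaster reasoned that the lone pair on C1 would push toward N6, that the electrons of the breaking bond would move onto C5, and that C5 would pass them on to C7. It reasoned that source and sink are attached directly to the ring, so that no migration should be needed. The forecaster argued that opening the small ring and cancelling the separated charges should give a large driving force. From this it expected a small barrier. It also expected a saddle point close to the reactant in shape, with the ring bond stretched only moderately beyond an ordinary single bond.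

Now the calculation, beginning with geometry. The optimised structures have C5-N6 at 1.48 Å at the reactant end of the path and C5-N6 at 1.76 Å at the transition state. On this distance, the forecast of 1.85 Å for C5-N6 is 0.09 Å longer than the calculated value and counts as a hit.

For the energies a convention is needed: barriers are counted from the minimum at the reactant end of the path; unless something else is named they are given in electronic energy, in the gas phase, at ωB97M-V/def2-TZVP//B3LYP-D3(BJ)/def2-SVP. The reaction comes out with a -68.0 kcal/mol reaction energy in electronic energy between the minima at the two ends of the path at ωB97M-V/def2-TZVP//B3LYP-D3(BJ)/def2-SVP in the gas phase. The climb to the saddle point is a barrier of 5.8 kcal/mol in electronic energy above the minimum at the reactant end of the path at ωB97M-V/def2-TZVP//B3LYP-D3(BJ)/def2-SVP in the gas phase. The blind forecast of 6.0 kcal/mol for the barrier in electronic energy above the minimum at the reactant end of the path at ωB97M-V/def2-TZVP//B3LYP-D3(BJ)/def2-SVP in the gas phase lies 0.2 kcal/mol over the calculated value and counts as a hit.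

What remains is how far the bonds have come at the saddle point. Here the bond orders are of Wiberg's kind, in the IAO basis and the charges are IAO charges, at B3LYP-D3(BJ)/def2-SVP. The breaking bond shows a C5-N6 bond order of 0.54 at the transition state, and C5-N6 has covered 41% of the way to its product bond order. The two bonds that take up double-bond character show a C1-N6 bond order of 1.25 and a C5-C7 bond order of 1.28. As for the course of the path, the path has a single stage. Regarding the place of the saddle point on it, the blind forecast that the transition state would be early does not hold: the transition state is central.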